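Which bonds change in the step `O=[C:9]1[C@H:4]2[CH:1]=[C:3](C(F)(F)F)[C@@H:7]([O:10]1)[CH:8]=[C:2]2C(F)F>>O=[C:9]=[O:10].FC(F)[c:2]1[cH:4][cH:1][c:3](C(F)(F)F)[cH:7][cH:8]1`, and what does the calculation give for it and for a further step of its class?

In the reactant, C2 bears a difluoromethyl group and is bonded to C4, while C3 bears a trifluoromethyl group and is bonded to C7.

As drawn, from left to right, this step is a retro-Diels-Alder loss of carbon dioxide from the bicyclic adduct of a 2-pyrone and an alkyne.

The reactant, `O=[C:9]1[O:10][C@H:7]2[CH:8]=[C:2](C(F)F)[C@@H:4]1[CH:1]=[C:3]2C(F)(F)F`, is a bicycle with C4 and C7 as its bridgeheads, and each of these two carbons carries one hydrogen. Three two-atom bridges join them. C1 and C3 form the first bridge, with C1 on C4 and C3 on C7. C2 and C8 form the second, with C2 on C4 and C8 on C7. The third is the lactone bridge, in which C9 stands on C4, O10 stands on C7, and C9 also carries a carbonyl oxygen.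

Two molecules stand on the product side. One is carbon dioxide, `O=[C:9]=[O:10]`, built from C9, O10 and the carbonyl oxygen. The other is `FC(F)[c:2]1[cH:4][cH:1][c:3](C(F)(F)F)[cH:7][cH:8]1`, a benzene ring of C2, C4, C1, C3, C7 and C8, with its two fluorinated groups para to each other.

Two bonds break: C4-C9 and C7-O10. As drawn, no bond forms between atoms that were unbonded in the reactant. O10-C9 rises to a double bond. C4-C1, C4-C2, C3-C7 and C7-C8 gain double-bond character. C1-C3 and C2-C8 are double bonds in the reactant and ring bonds of the benzene ring in the product.

A reaction energy is the difference between the separate, relaxed molecules of the two sides; the energies are electronic, in the gas phase; both levels are run on one set of geometries, from B3LYP-D3(BJ)/def2-SVP.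

This step's reaction energy is -47.8 kcal/mol at B3LYP-D3(BJ)/def2-SVP and -52.9 kcal/mol at B3LYP-D3(BJ)/def2-TZVP; that is a shift of -5.1 kcal/mol.

For this class (367 counted steps), the median shift is -5.2 kcal/mol, with eight of ten between -6.1 kcal/mol and -4.8 kcal/mol; among those counted, this step lies inside that span.

For a further step of this class, the reaction energy at B3LYP-D3(BJ)/def2-TZVP is estimated as the one at B3LYP-D3(BJ)/def2-SVP less 5.2 kcal/mol, usually to within 0.9 kcal/mol, as far as that span reaches from the median; the margin tells how well the one level can stand in for the other in this class, not how accurate either is.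

On this step: -47.8 kcal/mol less 5.2 kcal/mol gives -53.0 kcal/mol, where B3LYP-D3(BJ)/def2-TZVP gives -52.9 kcal/mol, 0.1 kcal/mol away, inside the margin.

How often such an estimate holds was counted on some computed cases of the class; for further cases it may hold less often.

This step's reaction energy is better taken from ωB97M-V/def2-TZVP, which on the same geometries gives -44.2 kcal/mol.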